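The case discussed here is a single step, `C=[C:3](/[C:9](C)=[NH+:8]\[CH2-:1])[CH3:2]>>C=[C:3]=[C:9](C)[NH:8][CH2:1][CH3:2]`, and the drawn structures already fix what has to happen. In the reactant `C=[C:3]([CH3:2])/[C:9](C)=[NH+:8]\[CH2-:1]` the carbon C3 carries three things: a terminal methylene group through a double bond, the methyl group C2, and the carbon C9. C9 bears a methyl group of its own and is doubly bonded to the nitrogen N8, which is drawn with a hydrogen and a positive formal charge. On the other side of N8 sits the methylene carbon C1, drawn with a negative formal charge. The migrating group and its destination are thus separated by the chain C3, C9, N8.

In the product `C=[C:3]=[C:9](C)[NH:8][CH2:1][CH3:2]` the methyl carbon C2 has left C3 and is attached to C1, so that N8 now carries an ethyl group and is drawn neutral. C2-C3 breaks and C1-C2 forms. C9-N8 drops from a double to a single bond, and C9-C3, drawn single in the reactant, rises to a double bond, which leaves C3 with two cumulated double bonds, one to the terminal methylene group and one to C9. No formal charges remain in the product as drawn.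

The drawings leave several matters open. Where on the path does the transition state lie? How are the methyl carbon's two contacts, the old one to C3 and the new one to C1, balanced at the top of the path? How high is the barrier for moving a methyl group in this way? And where do the atoms stand at the end of the stretch in which the bonds change?

Two conventions are needed for what follows: charges are IAO charges and bond orders are Wiberg bond orders in the IAO basis, and energies are given in electronic energy at B3LYP-D3(BJ)/def2-SVP in the gas phase, unless something else is named, and a barrier is counted from the minimum at the reactant end of the path.

On the shape of the path the calculation is explicit: along the path the bonds change in one stage. As to the location of the saddle point, the transition state comes at 52% of the stretch of the path in which the bonds change, and judged by how far the bond changes have come, the transition state is central.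

The quantity to look at near the top is the position of C2 between its two carbon partners, given by its distances to C3 and C1 and the corresponding bond orders. In the computed path, at 50% of the stretch of the path in which the bonds change the electronic energy at B3LYP-D3(BJ)/def2-SVP in the gas phase is 55.1 kcal/mol above the minimum at the reactant end of the path, with C1-C2 at 2.14 Å (bond order 0.46), C2-C3 at 2.06 Å (0.50). The progress of each bond taken separately is also available: C2-C3 is half changed at 50% of the stretch of the path in which the bonds change, and C1-C2 is half changed at 53% of that stretch.

The height of the path's top defines the barrier, and the saddle point corresponds to a 55.1 kcal/mol barrier in electronic energy above the minimum at the reactant end of the path at B3LYP-D3(BJ)/def2-SVP in the gas phase. A single-point evaluation on the same geometries yields a 51.7 kcal/mol barrier in electronic energy above the minimum at the reactant end of the path at ωB97M-V/def2-TZVP//B3LYP-D3(BJ)/def2-SVP in the gas phase.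

What remains is the product end of the stretch. The things to inspect there are the distance from C2 to C3, the length of the ethyl group's carbon-carbon contact, and the energy at which the bond changes come to an end. The calculation finds that at 99% of the stretch of the path in which the bonds change the electronic energy at B3LYP-D3(BJ)/def2-SVP in the gas phase is 20.8 kcal/mol above the minimum at the reactant end of the path, with C1-C2 at 1.74 Å (bond order 0.94), C2-C3 at 2.44 Å (0.05).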